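On seeing `[N:7]#[C:6][O:9][CH2:4]/[CH:2]=[CH:3]/c1ccco1` beside `[CH2:4]=[CH:2][C@@H:3]([N:7]=[C:6]=[O:9])c1ccco1`, the forecaster thought of a rearrangement in which everything happens in one cyclic pass. What do the drawings themselves say? In the reactant a cyanate group hangs by O9 on the methylene carbon C4, and C4 is joined through C2 to C3, the carbon that carries the furan ring. In the product the nitrogen N7 sits on C3, and the vinyl end is C4. So N7-C3 forms and O9-C4 breaks. The double bond drawn between C2 and C3 moves over to C4 and C2, and the cyanate group becomes an isocyanate group, with C6-N7 dropping from a triple to a double bond and C6-O9 rising from a single to a double bond. The labelled picture is `c1coc(/[CH:3]=[CH:2]/[CH2:4][O:9][C:6]#[N:7])c1>>c1coc([C@H:3]([N:7]=[C:6]=[O:9])[CH:2]=[CH2:4])c1`.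

What would have to be known to name a barrier without a computer? The forecaster reasoned that the isocyanate side should be much more stable than the cyanate side. It reasoned that the cyanate unit should bend cheaply enough to span the ring of reacting atoms. A strongly exothermic step was expected to put its transition state toward the reactant side. The forecaster argued that positive charge would build on the allyl unit as the carbon-oxygen bond loosens, and that the furan would take up this charge through C3. The breaking bond was therefore expected to be stretched at the saddle point while the forming bond would still be long. The forecaster thought the furan should ease the climb, and it assumed that closing a short chain would cost little. From this it guessed a barrier for a reaction that should be fast at room temperature.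

Now the calculation, one question at a time. Is the ring really there? In the optimised saddle point the reacting atoms form a ring of six atoms, and the path has a single stage. How long is the contact between nitrogen and carbon in it? The geometry has N7-C3 at 2.58 Å at the transition state, against N7-C3 at 1.45 Å at the product end of the path. On this distance, the blind forecast of 2.35 Å for N7-C3 at the transition state was 0.23 Å too short. And the bond that has to go? The path starts with O9-C4 at 1.48 Å at the reactant end of the path, and the saddle point shows O9-C4 at 2.12 Å at the transition state. The forecast of 2.05 Å for O9-C4 was 0.07 Å too short, which counts as a hit.

Lengths alone say nothing exact on how much bonding is left, and a scale is needed: by bond order is meant the Wiberg bond order in the IAO basis, by charge the IAO charge, at B3LYP-D3(BJ)/def2-SVP. On that scale the saddle point carries a bond order of 0.13 for N7-C3 at the transition state and a bond order of 0.28 for O9-C4. Counted as progress, N7-C3 stands at 13% of its change in bond order, while O9-C4 stands at 66% of its change in bond order. The allyl carbons show a bond order of 1.48 for C4-C2 and a bond order of 1.43 for C2-C3. Where on the way from reactant to product does that leave the structure? By the computed orders, the two forming and breaking bonds have made 40% of their change in bond order on average. As to the position, the blind forecast that the transition state would be early holds: the transition state is early.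

What remains is the height, and a height needs a convention: barriers are counted from the reactant at its lowest located minimum; unless something else is named they are given in free energy (low modes after Grimme, 1 M), in the gas phase, at B3LYP-D3(BJ)/def2-TZVP//B3LYP-D3(BJ)/def2-SVP. How do the two ends of the step compare? The computed balance is a -20.7 kcal/mol reaction energy in free energy (low modes after Grimme, 1 M) between the separate, relaxed molecules of the two sides at B3LYP-D3(BJ)/def2-TZVP//B3LYP-D3(BJ)/def2-SVP in the gas phase. And the climb itself? The saddle point stands for an 8.7 kcal/mol barrier in free energy (low modes after Grimme, 1 M) above the reactant at its lowest located minimum at B3LYP-D3(BJ)/def2-TZVP//B3LYP-D3(BJ)/def2-SVP in the gas phase. For the height, the blind forecast of 19.0 kcal/mol for the barrier in free energy (low modes after Grimme, 1 M) above the reactant at its lowest located minimum at B3LYP-D3(BJ)/def2-TZVP//B3LYP-D3(BJ)/def2-SVP in the gas phase was 10.3 kcal/mol too high. On the same geometries the more reliable ωB97M-V/def2-TZVP puts this step's barrier 8.2 kcal/mol higher than B3LYP-D3(BJ)/def2-TZVP does.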